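The case begins with two molecules as drawn. One is `CC1NC(C)(C)C1=O`, a ring of four atoms: a carbon with one methyl group and one hydrogen, a nitrogen with its hydrogen, a carbon with two methyl groups, and a carbonyl carbon whose oxygen is no member of the ring. Written with labels, `CC1N[C:5](C)(C)[C:7]1=[O:4]`, the carbon with two methyl groups is C5, the carbonyl carbon is C7 and its oxygen is O4; C5 and C7 are neighbours in the ring and bonded to each other. The other molecule is water, `O`, with labels `[OH2:2]`: O2 is its oxygen, Ha one of the two hydrogens on it.

One atom, one label, from the first structure to the last: that is our bookkeeping. Among like atoms of a molecule the calculations do not say which one carries a label on. From the first structure to the last, by the labels: C7-O2 and O4-Ha are there at the end and were not at the start; O2-Ha was there at the start and is not at the end; C5-Ha forms and breaks again on the way; C5-C7 breaks and forms again on the way.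

What lies between the two ends of this chain of steps? Which molecule does each step give, how far has each changing bond come at its saddle point, and how high is each barrier? For each step the calculations supply three pictures and nothing between them: a reactant side, a saddle point, a product side.

In step 1 C5-Ha and C7-O2 form and O2-Ha and C5-C7 break. The water molecule is thus divided between two ring neighbours: in the product its hydroxyl part sits on the carbonyl carbon and its hydrogen on the dimethyl carbon. The four atoms C5, C7, O2 and Ha are the reacting atoms, and at the saddle point they form a ring of four. The product is one molecule, `CC(C)NC(C)C(=O)O`, or `CC(N[CH:5](C)C)[C:7](=[O:4])[OH:2]` with labels. The ring of the reactant is open in it. C7 bears the hydroxyl oxygen O2 beside the doubly bonded O4 and is the carbon of a carboxylic acid group. C5 bears Ha and two methyl groups and is the middle carbon of an isopropyl group on the nitrogen. In this product C5 and C7 are no longer bonded to each other; the nitrogen and the methyl-bearing carbon stand between them.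

What does the saddle point look like? A word on terms: the bond orders are of Wiberg's kind, in the IAO basis and the charges are IAO charges, at B3LYP-D3(BJ)/def2-SVP on the data set's geometries. The ring of reacting atoms has 1.48 Å for C5-Ha and 1.84 Å for C7-O2 and 1.21 Å for O2-Ha and 2.08 Å for C5-C7 at the saddle point of step 1. The two forming bonds show a bond order of 0.30 for C5-Ha and a bond order of 0.44 for C7-O2. The two breaking bonds show a bond order of 0.42 for O2-Ha and a bond order of 0.34 for C5-C7.

Next, the height of that saddle point. A barrier counts from the side before its step, each molecule optimised on its own, and stands, like every energy here, at B3LYP-D3/TZVP in the gas phase; all are electronic energies, without zero-point or thermal corrections. The energies are the RGD1 data set's own, at B3LYP-D3/TZVP; the set tied each saddle point to its reaction by a trained classifier and reports no path followed from any of them at a DFT level; bond orders and charges are ours, at B3LYP-D3(BJ)/def2-SVP on its geometries. The calculation finds a barrier of 54.4 kcal/mol for step 1. The step as a whole comes with a reaction energy of -35.0 kcal/mol for step 1.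

The second step has `C[CH:5](C)NC(C)[C:7](=[O:4])[OH:2]` alone as its reactant. In step 2 C5-C7 and O4-Ha form and C5-Ha breaks. In the reactant Ha sits on C5; in the product it sits on O4, the carbonyl oxygen of the acid group. C7-O4, drawn double in the reactant, drops to a single bond in the product. The reacting atoms are C5, C7, O4 and Ha, and at the saddle point they form a ring of four. The product is `CC1NC(C)(C)C1(O)O`, with labels `CC1N[C:5](C)(C)[C:7]1([OH:4])[OH:2]`. The drawing shows a ring of four atoms, made of the nitrogen and three carbons. C7 in it bears two hydroxyl groups, one with O2 and one with O4 and Ha, and is bonded to C5, which has its two methyl groups and no hydrogen.

How do the changing bonds stand in the middle picture? The saddle point of this step has 2.06 Å for C5-C7 and 1.23 Å for O4-Ha and 1.52 Å for C5-Ha at the saddle point of step 2. The two forming bonds show a bond order of 0.37 for C5-C7 and a bond order of 0.36 for O4-Ha. The breaking bond shows a bond order of 0.24 for C5-Ha, and the carbonyl bond of the acid a bond order of 1.15 for C7-O4.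

How high is this saddle point above the acid? The computed value is a barrier of 92.6 kcal/mol for step 2. In the other direction there is a reverse barrier of 64.5 kcal/mol for step 2. The step itself has a reaction energy of 28.1 kcal/mol for step 2.

With both steps told, their energies can be laid on one scale, and a caution belongs before that. The numbers do not say that a molecule would take this road: the data set holds each step as an entry of its own, and the joining is ours: one entry's product is the next entry's reactant, and its energies in the two entries agree within 0.05 kcal/mol. Seen from the acid: from the product of step 1 it is 89.3 kcal/mol back over step 1's saddle point and 92.6 kcal/mol on over step 2's: the way back is the lower one. For the second saddle point: the product of step 1 lies 35.0 kcal/mol below the starting molecules; step 2's barrier is 92.6 kcal/mol; so its saddle point lies 57.6 kcal/mol above the starting molecules. As to the top of the scale: the saddle point of step 2, 57.6 kcal/mol above the starting molecules, is the highest point of this chain. Between the two steps: step 2 has the largest barrier, 92.6 kcal/mol, which is also the largest rise to any later saddle point: judged by electronic energy, it is the slowest step of this chain. As to the last side: this chain ends 6.9 kcal/mol below the starting molecules.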